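`C[n:9]1[n:6][n:8][c:7](-c2ccc(-c3cccc([N+](=O)[O-])c3)o2)[n:2]1`

I start with the ring. It has five atoms: N9, N6, N8, C7 and N2. A methyl group sits on N9. A furan ring sits on C7, and that furan carries a nitrophenyl group.

Here is the step as drawn: `C[n:9]1[n:6][n:8][c:7](-c2ccc(-c3cccc([N+](=O)[O-])c3)o2)[n:2]1>>C[N-:9][N+:2]#[C:7]c1ccc(-c2cccc([N+](=O)[O-])c2)o1.[N:6]#[N:8]`.

The step drawn here, read from left to right, is a loss of dinitrogen from a 2,5-disubstituted tetrazole to a nitrile imine.

Two bonds break, C7-N8 and N9-N6. N6 and N8 leave as one molecule, dinitrogen, and the N6-N8 bond ends as its triple bond. N2 keeps both its ring partners, C7 and N9. The C7-N2 bond ends as a triple bond in the drawing.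

What should the climb cost? The forecaster reasoned that the barrier would come from losing the aromatic stabilisation of the ring and from stretching two bonds at once. It reasoned that the gain from the dinitrogen triple bond would set in only late. The forecaster expected the furan and its nitrophenyl group to lower both the saddle point and the product. For the far side of the step, the forecaster argued that trading an aromatic ring for a dipole would cost energy, and that the dinitrogen bond would recover much of it.

Before any number I fix the convention: barriers are counted from the reactant at its lowest located minimum; unless something else is named they are given in electronic energy, in the gas phase, at ωB97M-V/def2-TZVP//B3LYP-D3(BJ)/def2-SVP.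

Now, how high is the climb? The calculation finds a barrier of 51.9 kcal/mol in electronic energy above the reactant at its lowest located minimum at ωB97M-V/def2-TZVP//B3LYP-D3(BJ)/def2-SVP in the gas phase.

The blind forecast of 40.0 kcal/mol for the barrier in electronic energy above the reactant at its lowest located minimum at ωB97M-V/def2-TZVP//B3LYP-D3(BJ)/def2-SVP in the gas phase lies 11.9 kcal/mol under the calculated value.

I keep the saddle point and change the kind of energy, one term at a time. Zero-point energy comes first, and I read a barrier of 48.1 kcal/mol in electronic energy with zero-point energy above the reactant at its lowest located minimum at ωB97M-V/def2-TZVP//B3LYP-D3(BJ)/def2-SVP in the gas phase. Enthalpy is the next stop, with a barrier of 48.8 kcal/mol in enthalpy above the reactant at its lowest located minimum at ωB97M-V/def2-TZVP//B3LYP-D3(BJ)/def2-SVP in the gas phase.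

Now free energy. The free energy of activation is the gap in free energy between the saddle point and the reactant, the quantity that enters a rate. I get a barrier of 46.9 kcal/mol in free energy (harmonic, 1 atm) above the reactant at its lowest located minimum at ωB97M-V/def2-TZVP//B3LYP-D3(BJ)/def2-SVP in the gas phase. The other standard state gives a barrier of 46.9 kcal/mol in free energy (harmonic, 1 M) above the reactant at its lowest located minimum at ωB97M-V/def2-TZVP//B3LYP-D3(BJ)/def2-SVP in the gas phase. Treating the low modes after Grimme leaves me with a barrier of 47.3 kcal/mol in free energy (low modes after Grimme, 1 atm) above the reactant at its lowest located minimum at ωB97M-V/def2-TZVP//B3LYP-D3(BJ)/def2-SVP in the gas phase. That same treatment at the other standard state gives a barrier of 47.3 kcal/mol in free energy (low modes after Grimme, 1 M) above the reactant at its lowest located minimum at ωB97M-V/def2-TZVP//B3LYP-D3(BJ)/def2-SVP in the gas phase.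

I check one of these moves on the level that made the geometries. Going from electronic energy to free energy (harmonic, 1 atm) at B3LYP-D3(BJ)/def2-SVP in the gas phase lowers the barrier, counted from the reactant at its lowest located minimum, by 5.0 kcal/mol.

Next I go back to electronic energy and swap the level. With the saddle point and the minima on both sides kept as optimised at B3LYP-D3(BJ)/def2-SVP, the barrier in electronic energy above the reactant at its lowest located minimum in the gas phase comes to 43.9 kcal/mol at B3LYP-D3(BJ)/def2-SVP, 42.5 kcal/mol at B3LYP/6-31G(d), 52.1 kcal/mol at ωB97X-D/def2-TZVP and 51.9 kcal/mol at ωB97M-V/def2-TZVP.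

I hold two of these against the geometry's own level, one at a time. Set against B3LYP-D3(BJ)/def2-SVP, B3LYP/6-31G(d)//B3LYP-D3(BJ)/def2-SVP lowers the barrier, counted from the reactant at its lowest located minimum, by 1.4 kcal/mol, both in electronic energy in the gas phase. In the second case, set against B3LYP-D3(BJ)/def2-SVP, ωB97X-D/def2-TZVP//B3LYP-D3(BJ)/def2-SVP raises the barrier, counted from the reactant at its lowest located minimum, by 8.2 kcal/mol, both in electronic energy in the gas phase.

Where does the step lead? I find a 21.9 kcal/mol reaction energy in electronic energy between the minima at the two ends of the path at B3LYP-D3(BJ)/def2-SVP in the gas phase. The path ends at a 24.1 kcal/mol reaction energy in electronic energy between the minima at the two ends of the path at ωB97M-V/def2-TZVP//B3LYP-D3(BJ)/def2-SVP in the gas phase. The separated products stand at a 25.4 kcal/mol reaction energy in electronic energy between the separate, relaxed molecules of the two sides at ωB97M-V/def2-TZVP//B3LYP-D3(BJ)/def2-SVP in the gas phase.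

The blind forecast of 17.0 kcal/mol for the reaction energy in electronic energy between the separate, relaxed molecules of the two sides at ωB97M-V/def2-TZVP//B3LYP-D3(BJ)/def2-SVP in the gas phase lies 8.4 kcal/mol under the calculated value.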